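Two bonds have to be made in `O=[C:2]=[C:1](Cl)Cl.CC(C)(c1ccoc1)[C:8]#[CH:4]>>CC(C)(c1ccoc1)[C:8]1=[CH:4][C:2](=O)[C:1]1(Cl)Cl`: C1-C8 and C2-C4. Nothing on the drawing is cut outright. C1-C2, the double bond between the two ketene carbons, drops to a single bond. C4-C8, the triple bond of the alkyne, comes out as the double bond of the new ring. As drawn, from left to right, this step is a [2+2] cycloaddition of a ketene with an alkyne to a cyclobutenone.

Reading the drawing, C1 carries the two chlorines and C2 carries the oxygen, and that carbonyl group is still there in the product. C4 keeps its hydrogen. C8 keeps the carbon with the two methyl groups, and that carbon carries the furan ring, which is drawn the same on both sides. C1, C2, C4 and C8 end up as the four atoms of the product ring. The carbon with the two chlorines therefore ends up beside the carbon with the side chain, and the carbonyl carbon beside the carbon with the hydrogen.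

As someone who wants to make this ring, I need a figure for the barrier, and that figure belongs to a level. The saddle point and the minima on both sides were optimised at B3LYP-D3(BJ)/def2-SVP, and every other level here is a single point on those geometries. How high is the barrier at the geometry's own level? How far does that figure differ at the three other levels? And what does the reaction energy come to at each of the four? The level is B3LYP-D3(BJ)/def2-SVP in the gas phase, the energies are given in electronic energy and a barrier is counted from the separated molecules, unless something else is named.

The first two changes of level keep the functional and swap the basis set. Taking the first of them, from B3LYP-D3(BJ)/def2-SVP to B3LYP-D3(BJ)/6-31G(d)//B3LYP-D3(BJ)/def2-SVP the barrier, counted from the separated molecules, falls by 1.7 kcal/mol; both barriers are in electronic energy in the gas phase. With the second basis set, from B3LYP-D3(BJ)/def2-SVP to B3LYP-D3(BJ)/def2-TZVP//B3LYP-D3(BJ)/def2-SVP the barrier, counted from the separated molecules, rises by 3.5 kcal/mol; both barriers are in electronic energy in the gas phase. The third change swaps the functional as well and keeps the basis set of the second. Here from B3LYP-D3(BJ)/def2-SVP to PBE0-D3(BJ)/def2-TZVP//B3LYP-D3(BJ)/def2-SVP the barrier, counted from the separated molecules, moves by 0.8 kcal/mol: the two values count as about the same; both barriers are in electronic energy in the gas phase.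

Now the barriers themselves, in the same order of levels, with the geometry's own level at the head. The starting figure is a 6.3 kcal/mol barrier at B3LYP-D3(BJ)/def2-SVP in the gas phase, in electronic energy, above the separated molecules. Next in line stands a 4.6 kcal/mol barrier at B3LYP-D3(BJ)/6-31G(d)//B3LYP-D3(BJ)/def2-SVP in the gas phase, in electronic energy, above the separated molecules. Then comes a 9.8 kcal/mol barrier at B3LYP-D3(BJ)/def2-TZVP//B3LYP-D3(BJ)/def2-SVP in the gas phase, in electronic energy, above the separated molecules. The last of the four is a 7.1 kcal/mol barrier at PBE0-D3(BJ)/def2-TZVP//B3LYP-D3(BJ)/def2-SVP in the gas phase, in electronic energy, above the separated molecules.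

That leaves the whole step, from the two starting molecules to the finished ring. The geometry's own level gives a -61.5 kcal/mol reaction energy at B3LYP-D3(BJ)/def2-SVP in the gas phase, in electronic energy, between the separate, relaxed molecules of the two sides. The next entry is a -62.6 kcal/mol reaction energy at B3LYP-D3(BJ)/6-31G(d)//B3LYP-D3(BJ)/def2-SVP in the gas phase, in electronic energy, between the separate, relaxed molecules of the two sides. After that comes a -52.9 kcal/mol reaction energy at B3LYP-D3(BJ)/def2-TZVP//B3LYP-D3(BJ)/def2-SVP in the gas phase, in electronic energy, between the separate, relaxed molecules of the two sides. The list closes with a -62.4 kcal/mol reaction energy at PBE0-D3(BJ)/def2-TZVP//B3LYP-D3(BJ)/def2-SVP in the gas phase, in electronic energy, between the separate, relaxed molecules of the two sides.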